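The bonds to be made in `CC/[CH:7]=[N+:9](/C)[CH2-:1].C[C:6]#[C:4]Br>>CC[C@H:7]1[N:9](C)[CH2:1][C:4](Br)=[C:6]1C` are C7-C6 and C1-C4, and no bond has to break outright. In `[CH2-:1]/[N+:9](C)=[CH:7]\CC` a chain of three atoms runs from C7 through N9 to C1. C7 carries the ethyl group and a hydrogen and is doubly bonded to N9; N9 carries a methyl group and a formal positive charge; C1 is a methylene end with a formal negative charge. In `C[C:6]#[C:4]Br` C6 carries a methyl group, C4 carries the bromine, and the two are joined by a triple bond.

The two ends of the chain, C7 and C1, take up the new bonds, and the two carbons of the triple bond receive them: C7 bonds to the methyl-bearing C6, and C1 bonds to the bromine-bearing C4. C7-N9 drops to a single bond, and C6-C4 drops to a double bond. In `CC[C@@H:7]1[C:6](C)=[C:4](Br)[CH2:1][N:9]1C` the atoms C7, N9, C1, C4 and C6 make up a ring of five, with its one carbon-carbon double bond between C4 and C6. Both formal charges are gone from the product as drawn, and N9 bears three single bonds. C7 is a stereocentre as drawn, with the hydrogen, the ethyl group, N9 and C6 around it. The drawings give the connectivity at the two ends of the step; the energy of the saddle point between them has to come from the calculation.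

Energies are electronic, at B3LYP-D3(BJ)/def2-SVP; the barrier is counted from the complex of the two partners; each number in a solvent rests on single points at the gas-phase geometries and is set against the gas phase; 0.5 kcal/mol or less counts as about the same. At the saddle point the reacting atoms C1, N9, C7, C6 and C4 form a ring of five atoms. The calculation gives this step a barrier of 3.7 kcal/mol in the gas phase. For acetonitrile, the conductor-like model raises the barrier by 0.3 kcal/mol; SMD leaves it unchanged to the tenth of a kcal/mol: both count as about the same as in the gas phase. For toluene, the conductor-like model raises the barrier by 0.2 kcal/mol; SMD lowers it by 0.2 kcal/mol: both count as about the same as in the gas phase. Between the two solvents in the conductor-like model the barrier differs by 0.1 kcal/mol, which counts as about the same. Charges are IAO charges. The labelled atoms are the methylene carbon C1, the bromine-bearing C4, the methyl-bearing C6, the ethyl-bearing C7 and the nitrogen N9; at them C7-C6 and C1-C4 form, C7-N9 drops to a single bond, C6-C4 drops to a double bond, and C1-N9 stands single as drawn on both sides. At the transition state the labelled atoms bear about as much charge, signs aside, as at the reactant end of the path. Of every 100 steps computed alike whose labelled atoms bear about as much charge, signs aside, at the transition state, acetonitrile in the conductor-like model lowers the barrier in 54, leaves it about the same in 33 and raises it in 13: this step is one of the 33 with about the same barrier; in SMD acetonitrile leaves this step's barrier about the same.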